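`CNC(=O)[C@H]1C[C@@:6]2(C(=O)OC)[CH:9]=[CH:8][C@@H:1]1[O:4][C:5]2=O`

Notes to self. C6 is a quaternary bridgehead: it carries the methyl ester group, the lactone carbonyl carbon C5, the alkene carbon C9 and a ring methylene. The other bridgehead, C1, carries O4 and C8, and the ring carbon next to it holds the methylamide group. O4 and C5 form the lactone bridge between the two bridgeheads, and C9 and C8 form the alkene bridge. The all-carbon ring of the bicycle has six members.

The step as drawn: `CNC(=O)[C@H]1C[C@@:6]2(C(=O)OC)[CH:9]=[CH:8][C@@H:1]1[O:4][C:5]2=O>>CNC(=O)[C@H]1C[C:6](C(=O)OC)=[CH:9][CH:8]=[CH:1]1.O=[C:5]=[O:4]`.

The step drawn here, read from left to right, is a retro-Diels-Alder loss of carbon dioxide from the bicyclic adduct of a 2-pyrone and an alkene.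

Reading the drawing: two bonds break, C6-C5 and C1-O4, and O4 and C5 leave as carbon dioxide. C6-C9 and C8-C1 each rise to a double bond, C9-C8 drops to a single bond, and O4-C5 rises to a double bond.

The forecaster reasoned that no intermediate was possible here, so it expected a single stage. The forecaster judged C1-O4 the more polar and weaker of the two breaking bonds. The forecaster argued that the lactone carbonyl would assist its stretching by pulling density from O4. The forecaster reasoned that the quaternary C6 would make stretching C6-C5 less favourable at the outset, so that bond should lag. The forecaster expected a strongly exothermic reaction, and it concluded that the transition state would be central. The forecaster guessed a barrier height as well.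

For the numbers: what follows is electronic energy at B3LYP-D3(BJ)/def2-SVP in the gas phase wherever nothing else is named, with each barrier counted from the minimum at the reactant end of the path. Also, by bond order is meant the Wiberg bond order in the IAO basis, by charge the IAO charge.

How many stages does the path have? The blind forecast that the path would run in one stage holds: the path runs in one stage.

Look at C6-C5 and C1-O4 on the climb: at 25% of the stretch of the path in which the bonds change the electronic energy at B3LYP-D3(BJ)/def2-SVP in the gas phase is 20.6 kcal/mol above the minimum at the reactant end of the path, with C6-C5 at 1.61 Å (bond order 0.82), C1-O4 at 1.88 Å (0.62).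

Where does the transition state lie? The transition state lies at 50% of the stretch of the path in which the bonds change.

The blind forecast that the transition state would be central holds: judged by how far the bond changes have come at the transition state, 54% on average (under 40% early, over 60% late), the transition state is central; the per cent of the stretch says where it lies on the way, which is another measure.

How high is the climb? The calculation puts in a barrier in electronic energy above the minimum at the reactant end of the path at ωB97M-V/def2-TZVP//B3LYP-D3(BJ)/def2-SVP in the gas phase that comes to 35.9 kcal/mol. Beside it stands a barrier in electronic energy above the minimum at the reactant end of the path at B3LYP-D3(BJ)/def2-SVP in the gas phase that comes to 28.8 kcal/mol.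

The blind forecast of 30.0 kcal/mol for the barrier in electronic energy above the minimum at the reactant end of the path at B3LYP-D3(BJ)/def2-SVP in the gas phase came out 1.2 kcal/mol too high, which counts as a hit.

Do C1-O4 and C6-C5 change together or one after the other? The blind forecast that C1-O4 would change before C6-C5 along the path holds: along the path C6-C5 lags behind C1-O4. In numbers, C1-O4 reaches half of its change at 38% of the stretch of the path in which the bonds change, while C6-C5 reaches half of its change at 57% of that stretch.

Look again at C6-C5 and C1-O4 on the descent: at 96% of the stretch of the path in which the bonds change the electronic energy at B3LYP-D3(BJ)/def2-SVP in the gas phase is 8.3 kcal/mol above the minimum at the reactant end of the path, with C6-C5 at 2.38 Å (bond order 0.08), C1-O4 at 2.41 Å (0.03).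

At 96% of that stretch the path is not yet at its end: the energy there lies 21.9 kcal/mol above the minimum at the product end of the path.

The step has a -13.6 kcal/mol reaction energy in electronic energy between the minima at the two ends of the path at B3LYP-D3(BJ)/def2-SVP in the gas phase.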